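`CO[C@H:7]1[CH2:9][C:8](C(F)(F)F)=[N:3]1>>CO/[CH:7]=[N:3]/[C:8](C(F)(F)F)=[CH2:9]`

`CCC(=O)[C@H:7]1[CH2:9][C:8](C(F)(F)F)=[N:3]1>>CCC(=O)/[CH:7]=[N:3]/[C:8](C(F)(F)F)=[CH2:9]`

Read from left to right, both reactions drawn here are of one class: each is a four-electron ring opening of a 1-azetine.

The two structures differ at one position: the group on C7 is a methoxy group in the methoxy member and a propanoyl group in the propanoyl member. The methoxy group is attached to C7 through its oxygen, and the propanoyl group through its carbonyl carbon, which also carries an ethyl chain. Each reactant contains a four-membered ring made up of N3, C7, C9 and C8. In this ring, C8 is doubly bonded to N3 and bears a trifluoromethyl group, C9 is a methylene carbon, and C7 carries one hydrogen and the varied group. In both reactions C9-C7 breaks, and no other bond is drawn as forming or breaking. C8-N3 drops to a single bond. N3-C7 rises to a double bond, and C9-C8 rises to a double bond. The varied group therefore stands directly on a reacting atom, C7, which loses its bond to C9 and gains double-bond character toward N3. Each product is an open chain running from C7 through N3 and C8 to C9, with C9 as a terminal methylene group and the trifluoromethyl group still on C8.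

Both media use one set of geometries, optimised in the gas phase; gaps of 1.0 kcal/mol or less are left uncalled; both members' barriers are counted from the reactant at its lowest located minimum; every barrier below is an electronic energy at B3LYP-D3(BJ)/def2-SVP.

In the gas phase one finds a barrier of 21.5 kcal/mol for the methoxy member and of 31.7 kcal/mol for the propanoyl member: the two lie 10.2 kcal/mol apart, and the methoxy member has the lower barrier.

The methoxy member comes to a barrier of 21.5 kcal/mol in a conductor-like polarizable continuum model of toluene, the propanoyl member to one of 31.6 kcal/mol: the two lie 10.1 kcal/mol apart, and the methoxy member has the lower barrier.

From the gas phase to the conductor-like model of toluene the methoxy member's barrier moves by 0.0 kcal/mol and the propanoyl member's by -0.1 kcal/mol; with its sign, as the propanoyl member's barrier less the methoxy member's, the gap reads +10.2 kcal/mol and then +10.1 kcal/mol: a move of 0.1 kcal/mol.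

Among 399 counted pairs that 336 reactions of the class form, a barrier's move has a median size of 0.2 kcal/mol, a gap's move one of 0.2 kcal/mol, and eight of ten gaps move by no more than 0.5 kcal/mol; among the 266 pairs with a called gap in the gas phase the order is the same in the conductor-like model of toluene for 256, the other way round for none and too close to call for 10; this pair is one of those counted.

Should a further pair of this class come up, the gap in the gas phase carries over to the conductor-like model of toluene as it is, within 0.5 kcal/mol in eight cases of ten; a single barrier moves no further here than a gap: 0.2 kcal/mol in the median against 0.2 kcal/mol; these numbers are on the change of medium alone, not on how true the continuum model is.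

Here the gap moves by 0.1 kcal/mol, which is within the allowance of 0.5 kcal/mol; the methoxy member has the lower barrier in the gas phase and in the conductor-like model of toluene alike: the order holds.

How often such an estimate holds was counted on some computed cases of the class; for further cases it may hold less often.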